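Two groups sit on or next to the reacting atoms in this series, and only one of them changes. Anyone who makes molecules reads these five as one reaction with one group swapped. Here is the trifluoromethyl member as drawn, with its atoms numbered: `FC(F)(F)[C:6]([CH:2]=[C:8]=[O:9])=[O:5].FC(F)(F)[C:3]#[CH:10]>>FC(F)(F)[c:6]1[cH:2][c:8](=[O:9])[c:3](C(F)(F)F)[cH:10][o:5]1`. In the acyl partner, the ketene carbon C8 is double-bonded to O9 and to C2. C2 carries one hydrogen and is joined to the carbonyl carbon C6, which holds O5. The group that varies sits on C6. On the drawing, O5 is one bond from C6, and C8 is two bonds from C6, through C2. The other partner is the same every time: `[CH:10]#[C:3]C(F)(F)F`, a terminal alkyne with a trifluoromethyl group on C3 and a hydrogen on C10.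

Every member forms the same two new bonds, O5-C10 and C8-C3. Going round the new ring, the atoms run O5, C6, C2, C8, C3, C10 and back to O5. The product of each member is a six-membered ring with one ring oxygen and one carbonyl group hanging off the ring. In that ring, C3 keeps its trifluoromethyl group and C6 keeps the varied group.

The five acyl partners are `[O:9]=[C:8]=[CH:2][C:6](=[O:5])C(F)(F)F`, `[O:9]=[C:8]=[CH:2][C:6](=[O:5])c1ccccc1`, `[O:9]=[C:8]=[CH:2][C:6](=[O:5])Cl`, `C[C:6](=[O:5])[CH:2]=[C:8]=[O:9]` and `CC(C)O[C:6](=[O:5])[CH:2]=[C:8]=[O:9]`. Sorted by the atom that ties the group to C6, three of them are carbon-bound: trifluoromethyl, phenyl and methyl. The chloro member has chlorine in that place. The isopropoxy member has oxygen there, and its C6 holds two oxygens.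

The forecaster reasoned that the alkyne would push electron density into C8. It reasoned that a group on C6 that pulls electron density out of the heterodiene would lower the barrier. It expected that a group feeding electron density into the carbonyl at C6 would raise the barrier. The forecaster expected that the trifluoromethyl group would give the lowest barrier. It judged that the chloro group would come next. It thought that the phenyl group would sit in the middle. It expected that the methyl group would stand a step above phenyl. It reasoned that the isopropoxy oxygen would feed its lone pair into the carbonyl and would give the highest barrier.

One convention comes ahead of the energies: barriers are counted from the separated molecules; unless something else is named they are given in electronic energy, in the gas phase, at ωB97M-V/def2-TZVP//B3LYP-D3(BJ)/def2-SVP. Now the climb for each member. The blind forecast that the barriers would rise in the order the trifluoromethyl member, the chloro member, the phenyl member, the methyl member and the isopropoxy member does not hold: in rising order of the barrier in electronic energy above the separated molecules at ωB97M-V/def2-TZVP//B3LYP-D3(BJ)/def2-SVP in the gas phase: the trifluoromethyl member, 21.3 kcal/mol, and the methyl member, 21.4 kcal/mol, and the phenyl member, 21.7 kcal/mol, about the same; the isopropoxy member, 24.6 kcal/mol, and the chloro member, 24.9 kcal/mol, about the same. The whole series spans a range of 3.6 kcal/mol between the lowest and the highest value of the barrier in electronic energy above the separated molecules at ωB97M-V/def2-TZVP//B3LYP-D3(BJ)/def2-SVP in the gas phase in the series.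

What do the computed structures say about the two new bonds? For the charges and the progress of the bonds further on, the bond orders are of Wiberg's kind, in the IAO basis and the charges are IAO charges, at B3LYP-D3(BJ)/def2-SVP. The optimised structures have lengths of 2.10 Å for O5-C10 and 2.18 Å for C8-C3 at the transition state of the trifluoromethyl member, lengths of 2.05 Å for O5-C10 and 2.23 Å for C8-C3 at the transition state of the phenyl member and lengths of 2.11 Å for O5-C10 and 2.13 Å for C8-C3 at the transition state of the chloro member. The remaining pair has lengths of 2.07 Å for O5-C10 and 2.24 Å for C8-C3 at the transition state of the methyl member and lengths of 2.06 Å for O5-C10 and 2.20 Å for C8-C3 at the transition state of the isopropoxy member.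

Does the C8-C3 distance at the transition state go along with the barrier?

Among the five members, in every pair that differs in both, the lower barrier in electronic energy above the separated molecules at ωB97M-V/def2-TZVP//B3LYP-D3(BJ)/def2-SVP in the gas phase goes with the longer C8-C3 distance at the transition state; in two further pairs the barrier differs though that distance does not.

Now the balance between the two new bonds. The transition state is early in all five members. At the transition state of the methyl member, C8-C3 and O5-C10 are about equally far along, and C8-C3 and O5-C10 are about equally far along at the transition state of the isopropoxy member. At the transition state of the phenyl member, O5-C10 and C8-C3 are about equally far along.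

Next comes O5, the carbonyl oxygen beside the varied group. The calculation has O5 with a charge of -0.40 e at the transition state of the trifluoromethyl member, O5 with a charge of -0.42 e at the transition state of the phenyl member and O5 with a charge of -0.38 e at the transition state of the chloro member. The other two have O5 with a charge of -0.41 e at the transition state of the methyl member and O5 with a charge of -0.45 e at the transition state of the isopropoxy member.

Does that charge go along with the barrier?

Among the five members, in three of the five pairs that differ in both, the lower barrier in electronic energy above the separated molecules at ωB97M-V/def2-TZVP//B3LYP-D3(BJ)/def2-SVP in the gas phase goes with the less negative charge on O5 at the transition state, in the other two with the more negative: the two do not go one way together; in one further pair the barrier differs though that charge does not.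

Now the reaction energies, with the two starting molecules on one side and the ring product on the other. Start with a reaction energy of -60.0 kcal/mol in electronic energy between the separate, relaxed molecules of the two sides at ωB97M-V/def2-TZVP//B3LYP-D3(BJ)/def2-SVP in the gas phase for the trifluoromethyl member. Beside it stands a reaction energy of -60.8 kcal/mol in electronic energy between the separate, relaxed molecules of the two sides at ωB97M-V/def2-TZVP//B3LYP-D3(BJ)/def2-SVP in the gas phase for the phenyl member. The next entry is a reaction energy of -50.1 kcal/mol in electronic energy between the separate, relaxed molecules of the two sides at ωB97M-V/def2-TZVP//B3LYP-D3(BJ)/def2-SVP in the gas phase for the chloro member. Then comes a reaction energy of -61.8 kcal/mol in electronic energy between the separate, relaxed molecules of the two sides at ωB97M-V/def2-TZVP//B3LYP-D3(BJ)/def2-SVP in the gas phase for the methyl member. The calculation arrives, for the remaining group, at a reaction energy of -47.8 kcal/mol in electronic energy between the separate, relaxed molecules of the two sides at ωB97M-V/def2-TZVP//B3LYP-D3(BJ)/def2-SVP in the gas phase for the isopropoxy member.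

Does the reaction energy go along with the barrier here?

Among the five members, in every pair that differs in both, the lower barrier in electronic energy above the separated molecules at ωB97M-V/def2-TZVP//B3LYP-D3(BJ)/def2-SVP in the gas phase goes with the lower reaction energy between the separate, relaxed molecules of the two sides.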